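`Clc1ccc([C:4]#[N+:3][S-:6])cc1.C[Se][CH:2]=[CH2:5]`

A para-chlorophenyl group sits on C4, the carbon end of a chain of three atoms, C4, N3 and S6. C4 and N3 share a triple bond, N3 bears a formal positive charge and the terminal S6 bears a formal negative charge. The partner is a vinyl selenide: a methylselanyl group sits on C2, and C2 is doubly bonded to C5, an unsubstituted methylene end. The reaction as drawn is `Clc1ccc([C:4]#[N+:3][S-:6])cc1.C[Se][CH:2]=[CH2:5]>>C[Se][C@H:2]1[S:6][N:3]=[C:4](c2ccc(Cl)cc2)[CH2:5]1`. The two ends of the chain, C4 and S6, each take one carbon of the double bond. In the product C4 is joined to C5 and S6 to C2, so the five atoms C2, S6, N3, C4 and C5 close a five-membered ring. Two bonds form and none breaks. The ring holds a sulfur-nitrogen single bond and a carbon-nitrogen double bond, and C5 stands in it as a methylene group between C4 and C2. The methylselanyl group stays outside the ring on C2, the ring neighbour of S6. The para-chlorophenyl group stays on C4, the ring neighbour of N3. The product is drawn with no formal charges. C2 carries four different substituents in the product, namely hydrogen, the methylselanyl group, S6 and C5, so the product has a stereocentre that neither reactant has. The orientation drawn therefore places the selenium-bearing carbon on sulfur and the aryl-bearing carbon on the methylene end. How high is the barrier on the way to this ring? Energies are electronic, at B3LYP-D3(BJ)/def2-SVP; the barrier is counted from the complex of the two partners; each number in a solvent rests on single points at the gas-phase geometries and is set against the gas phase; 0.5 kcal/mol or less counts as about the same. The calculation finds a barrier of 11.9 kcal/mol in the gas phase. In acetonitrile the conductor-like model lowers the barrier by 0.1 kcal/mol and SMD lowers it by 0.1 kcal/mol: both count as about the same as in the gas phase. In toluene the conductor-like model lowers the barrier by 0.1 kcal/mol and SMD raises it by 0.1 kcal/mol: both count as about the same as in the gas phase. Between the two solvents in the conductor-like model the barrier differs by 0.0 kcal/mol, which counts as about the same. By charge is meant the IAO charge. The labelled atoms are, as drawn, C4, N3 and S6 of the chain and C2 and C5 of the double bond, where C4-C5 and S6-C2 form, C4-N3 goes from a triple to a double bond and C5-C2 drops to a single bond. Signs aside, the labelled atoms bear about as much charge at the transition state as at the reactant end of the path. Take 100 steps computed alike whose labelled atoms bear about as much charge, signs aside, at the transition state: acetonitrile in the conductor-like model lowers the barrier in 46 of them, leaves it about the same in 36 and raises it in 18; this step is among the 36 with about the same barrier; in SMD acetonitrile leaves this step's barrier about the same.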